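Right, structures before anything else. One molecule is `O=[C:6]=[CH:7]Br`. Its C7 carries a bromine and a hydrogen and is double-bonded to C6, and C6 also has a doubly bonded oxygen. The other molecule is `CC(=[C:3]=[O:9])C(C)C`. Its C3 is double-bonded to O9, and the second double bond of C3 runs to a carbon bearing a methyl group and an isopropyl group. Now the product, `C/C(C(C)C)=[C:3]1\[C@H:7](Br)[C:6](=O)[O:9]1`. I read it atom by atom. C7 is joined to C3, and C6 is joined to O9. Two bonds form: C7-C3 and C6-O9. C7-C6 drops to a single bond. C3-O9 drops to a single bond. The product ring has four atoms, one of them oxygen, and the alkylidene double bond stays outside that ring.

The step drawn here, read from left to right, is a [2+2] cycloaddition of two ketenes to a 4-alkylidene beta-lactone (the diketene type).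

I have a step, so now I ask about its barrier. How high is it? From which starting point do I count? What happens to the number when the level of theory changes? What happens when a solvent model comes in? I take these questions in turn.

I fix my convention now: what follows is electronic energy at ωB97M-V/def2-TZVP on geometries from B3LYP-D3(BJ)/def2-SVP in the gas phase wherever nothing else is named, with each barrier counted from the separated molecules. For the height, the calculation gives a barrier of 20.8 kcal/mol in electronic energy above the separated molecules at ωB97M-V/def2-TZVP//B3LYP-D3(BJ)/def2-SVP in the gas phase.

Next comes the question of the starting point. The same saddle point also stands at a barrier of 24.5 kcal/mol in electronic energy above the complex of the two partners at ωB97M-V/def2-TZVP//B3LYP-D3(BJ)/def2-SVP in the gas phase.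

I move to the level of the geometries and compare the two zeros there. Counted from the complex of the two partners the barrier in electronic energy at B3LYP-D3(BJ)/def2-SVP in the gas phase is 5.8 kcal/mol higher than counted from the separated molecules. Keep basis-set superposition in mind: with a double-zeta basis, partners that sit close use each other's basis functions, so the complex and the saddle point both come out a few kcal/mol too low relative to the separated molecules.

Now I keep every geometry and change the method alone. With the saddle point and the minima on both sides kept as optimised at B3LYP-D3(BJ)/def2-SVP, the barrier in electronic energy above the separated molecules in the gas phase comes to 18.4 kcal/mol at B3LYP-D3(BJ)/def2-SVP, 19.8 kcal/mol at B3LYP-D3(BJ)/def2-TZVP, 20.0 kcal/mol at M06-2X/6-31G(d), 22.8 kcal/mol at M06-2X/def2-TZVP and 20.8 kcal/mol at ωB97M-V/def2-TZVP.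

I take the shifts one at a time. To start, set against B3LYP-D3(BJ)/def2-SVP, B3LYP-D3(BJ)/def2-TZVP//B3LYP-D3(BJ)/def2-SVP raises the barrier, counted from the separated molecules, by 1.4 kcal/mol, both in electronic energy in the gas phase. Then, set against B3LYP-D3(BJ)/def2-SVP, M06-2X/6-31G(d)//B3LYP-D3(BJ)/def2-SVP raises the barrier, counted from the separated molecules, by 1.6 kcal/mol, both in electronic energy in the gas phase. The third one is this: set against B3LYP-D3(BJ)/def2-SVP, M06-2X/def2-TZVP//B3LYP-D3(BJ)/def2-SVP raises the barrier, counted from the separated molecules, by 4.4 kcal/mol, both in electronic energy in the gas phase.

Last comes the surrounding medium. I have two continuum models for each of two solvents, and I go through them in turn. For the first solvent, going from the gas phase to a conductor-like polarizable continuum model of acetonitrile at B3LYP-D3(BJ)/def2-SVP, in electronic energy, moves the barrier, counted from the separated molecules, by 0.5 kcal/mol, which counts as about the same. With its second model, going from the gas phase to the SMD (solvation model based on density) continuum model of acetonitrile at B3LYP-D3(BJ)/def2-SVP, in electronic energy, moves the barrier, counted from the separated molecules, by 0.2 kcal/mol, which counts as about the same. I turn to the other solvent: going from the gas phase to a conductor-like polarizable continuum model of toluene at B3LYP-D3(BJ)/def2-SVP, in electronic energy, moves the barrier, counted from the separated molecules, by 0.3 kcal/mol, which counts as about the same. To finish, going from the gas phase to the SMD (solvation model based on density) continuum model of toluene at B3LYP-D3(BJ)/def2-SVP, in electronic energy, moves the barrier, counted from the separated molecules, by 0.3 kcal/mol, which counts as about the same.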